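The bonds to make and break in `CC[n:6]1[n:7][c:5](C(C)C)[o:8][c:9]1=O>>CC[N-:6][N+:7]#[C:5]C(C)C.O=[C:9]=[O:8]`: C5-O8 breaks, N6-C9 breaks, and no new bond forms between atoms that start apart. I count the ring on the left. N6, N7, C5, O8 and C9 close it, five atoms. N6 carries the ethyl group. C5 carries the isopropyl group. C9 carries the exocyclic oxygen. Now I cut the two bonds. O8 and C9 leave with that exocyclic oxygen, three atoms in one small molecule. C9-O8 rises to a double bond there. The other three ring atoms stay in a chain that keeps both alkyl groups. C5-N7 is drawn triple on the right, N7 bears a plus charge and N6 a minus charge.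

The step drawn here, read from left to right, is a loss of carbon dioxide from a 1,3,4-oxadiazol-2(3H)-one to a nitrile imine.

That settles the bonds. Now I want a number, and I stop to ask what the number means. How high is the saddle point? From which point do I count? What happens to the figure when I keep the geometries and change the level?

I fix my ground rules here: the level is ωB97M-V/def2-TZVP//B3LYP-D3(BJ)/def2-SVP in the gas phase, the energies are given in electronic energy and a barrier is counted from the reactant at its lowest located minimum, unless something else is named. The saddle point stands at a 58.3 kcal/mol barrier in electronic energy above the reactant at its lowest located minimum at ωB97M-V/def2-TZVP//B3LYP-D3(BJ)/def2-SVP in the gas phase.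

I take the starting point next. One molecule goes in on the left. The path ends on that side in a minimum, and I treat that minimum as a starting point of its own. From it I get a 58.1 kcal/mol barrier in electronic energy above the minimum at the reactant end of the path at ωB97M-V/def2-TZVP//B3LYP-D3(BJ)/def2-SVP in the gas phase.

Now the level. I hold the geometries still and swap only the energy calculation. On the geometries optimised at B3LYP-D3(BJ)/def2-SVP, the saddle point's and those of the minima on both sides, the barrier in electronic energy above the reactant at its lowest located minimum in the gas phase comes to 53.5 kcal/mol at B3LYP-D3(BJ)/def2-SVP, 60.3 kcal/mol at M06-2X/6-31G(d), 56.5 kcal/mol at M06-2X/def2-TZVP, 57.6 kcal/mol at PBE0-D3(BJ)/def2-TZVP and 58.3 kcal/mol at ωB97M-V/def2-TZVP. I set each of these against the geometry's own level, one at a time. Going from B3LYP-D3(BJ)/def2-SVP to M06-2X/6-31G(d)//B3LYP-D3(BJ)/def2-SVP, in electronic energy in the gas phase, raises the barrier, counted from the reactant at its lowest located minimum, by 6.8 kcal/mol. Next, going from B3LYP-D3(BJ)/def2-SVP to M06-2X/def2-TZVP//B3LYP-D3(BJ)/def2-SVP, in electronic energy in the gas phase, raises the barrier, counted from the reactant at its lowest located minimum, by 3.0 kcal/mol. Then, going from B3LYP-D3(BJ)/def2-SVP to PBE0-D3(BJ)/def2-TZVP//B3LYP-D3(BJ)/def2-SVP, in electronic energy in the gas phase, raises the barrier, counted from the reactant at its lowest located minimum, by 4.1 kcal/mol.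

Where does the step lead? It leads to `CC[N-][N+]#CC(C)C` and `O=C=O`. The step has a reaction energy of 42.7 kcal/mol in electronic energy between the minima at the two ends of the path at B3LYP-D3(BJ)/def2-SVP in the gas phase. The step has a reaction energy of 49.0 kcal/mol in electronic energy between the minima at the two ends of the path at ωB97M-V/def2-TZVP//B3LYP-D3(BJ)/def2-SVP in the gas phase.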